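Start with the groups on the reacting atoms, as drawn: `CN(C)[C:6]([O:5][C@H:7](C)[CH:4]=[CH2:3])=[CH2:2]>>CN(C)[C:6](=[O:5])[CH2:2][CH2:3]/[CH:4]=[CH:7]/C`. As drawn, from left to right, this step is a Claisen-type [3,3]-sigmatropic rearrangement of an allyl vinyl or allyl aryl ether, sulfide or amine. What sits at C6? This carbon carries a dimethylamino group and O5, and its double bond runs to the methylene end C2. And on the other side of O5? There stands C7, a stereocentre bearing a methyl group and one hydrogen, joined to C4, whose double bond runs to the methylene end C3. You are looking at an open-chain ether, with O5 linking C6 and C7. Which bonds change? C2-C3 forms, joining the two methylene ends, and O5-C7 breaks. C6-O5 rises to a double bond, and C2-C6 drops to a single bond. C7-C4 rises to a double bond, and C4-C3 drops to a single bond. What do you have in the product? An open-chain amide: C6 and O5 are the carbonyl of a dimethylamide group, C2 and C3 are two methylene groups in the chain, and the new C4-C7 double bond is drawn trans, with the methyl group on C7. In this class one molecule passes through the saddle point; its barriers here are measured from the reactant at its lowest located minimum, at B3LYP-D3(BJ)/def2-SVP, gas phase, on that level's own geometries and harmonic frequencies. The zero-point energy is the vibrational energy left at absolute zero; the saddle point's share less the starting point's is added to the electronic barrier. This step's barrier: 17.9 kcal/mol in electronic energy, 16.8 kcal/mol with zero-point energy; the correction is -1.1 kcal/mol. Among 2,211 steps of this class the correction runs from -1.8 kcal/mol to -0.9 kcal/mol in four cases of five, with -1.4 kcal/mol as its median; the step told here lies inside that range. The rule to carry over: electronic barrier less 1.4 kcal/mol gives the barrier with zero-point energy, within 0.5 kcal/mol for at least four in five counted steps. Here: 17.9 kcal/mol less 1.4 kcal/mol leaves 16.5 kcal/mol, against 16.8 kcal/mol computed: 0.3 kcal/mol apart, inside the margin.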